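`C[Si:5](C)(C)[C@H:1]1[CH:3]=[CH:2][CH:8]=[C:4]1c1ccco1>>C[Si:5](C)(C)[C@@H:3]1[CH:1]=[C:4](c2ccco2)[CH:8]=[CH:2]1`

`CCO[C:4]1=[CH:8][CH:2]=[CH:3][C@@H:1]1[Si:5](C)(C)C>>CCO[C:4]1=[CH:1][C@@H:3]([Si:5](C)(C)C)[CH:2]=[CH:8]1`

Each of the two reactions drawn here, read from left to right, is a [1,5]-sigmatropic shift of a silyl group around a cyclopentadiene ring.

What stays the same in both: a cyclopentadiene ring with a trimethylsilyl group on its one saturated carbon, C1, and a ring that runs C1, C3, C2, C8, C4 and back to C1. In each reactant the ring double bonds are C3-C2 and C8-C4. In both reactions Si5-C3 forms and Si5-C1 breaks, so the silyl group ends up on C3, the ring neighbour of C1. The ring bonds change with it: C1-C4 rises to a double bond, C2-C8 rises to a double bond, C3-C2 drops to a single bond, and C8-C4 drops to a single bond.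

The one group that differs sits on C4. The 2-furyl member has a furan ring there, joined through the ring carbon next to the furan oxygen. The ethoxy member has an ethoxy group, joined through its oxygen. C4 is neither end of the bonds that form and break: it stands next to C1 and is two bonds from C3, by way of C1. In each product C3 is the saturated ring carbon, bearing the silyl group and a hydrogen, and C4 still carries the 2-furyl or ethoxy group.

Both members' barriers are counted from the reactant at its lowest located minimum; the kind of energy and the medium stay the same throughout: electronic energy, in the gas phase; two barriers that lie 1.0 kcal/mol or less apart count as too close to call; no structure is optimised anew for either level: the geometries are those of B3LYP-D3(BJ)/def2-SVP.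

For the 2-furyl member the barrier at B3LYP/def2-SVP is 14.8 kcal/mol, for the ethoxy member it is 20.5 kcal/mol: the two lie 5.7 kcal/mol apart, and the 2-furyl member has the lower barrier.

At B3LYP-D3(BJ)/def2-SVP the barrier is 15.4 kcal/mol for the 2-furyl member and 19.7 kcal/mol for the ethoxy member: the two lie 4.3 kcal/mol apart, and the 2-furyl member has the lower barrier.

Going from B3LYP/def2-SVP to B3LYP-D3(BJ)/def2-SVP, the barrier of the 2-furyl member moves by +0.6 kcal/mol, that of the ethoxy member by -0.8 kcal/mol; taken as the ethoxy member's barrier less the 2-furyl member's, the gap is +5.7 kcal/mol at B3LYP/def2-SVP and +4.3 kcal/mol at B3LYP-D3(BJ)/def2-SVP, a move of 1.4 kcal/mol.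

Among 132 counted pairs that 107 reactions of the class form, barriers move by 0.8 kcal/mol in the median, gaps by 0.4 kcal/mol, each taken without its sign; in eight of ten pairs the gap moves by 0.6 kcal/mol at most; the order that is called at B3LYP/def2-SVP, in 102 pairs, stands at B3LYP-D3(BJ)/def2-SVP in 94, is turned round in none and is too close to call in 8; the count holds this pair too.

Where a further pair of the class comes in, take the gap at B3LYP/def2-SVP as the estimate of the gap at B3LYP-D3(BJ)/def2-SVP, usually to within 0.6 kcal/mol; a single barrier is another matter: its median move, 0.8 kcal/mol, is at least twice the gap's, 0.4 kcal/mol; none of these numbers says how accurate either level is.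

For this pair the gap's move is 1.4 kcal/mol: beyond the 0.6 kcal/mol of eight in ten; and the order stands: the lower barrier is the 2-furyl member's at B3LYP/def2-SVP and at B3LYP-D3(BJ)/def2-SVP.

How often such an estimate holds was counted on some computed cases of the class; for further cases it may hold less often.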